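`N#C[c:9]1[cH:3][cH:6]o[cH:7]1.N#C[CH:1]=[CH2:4]`

Look at the two structures with me. The forecaster thought at once of a cycloaddition in one transition state, with the ring supplying four carbons and the alkene supplying two. The forecaster reasoned that a cyano group on each partner should weaken the pairing that usually eases such a reaction. It reasoned further that the ring would have to give up stabilisation on bending toward the transition state, so the barrier was expected to suffer on that count as well.

What about the two new bonds? The forecaster argued that the unsubstituted alkene end C4 should carry the larger share of the alkene's empty orbital, and that C6 should be the ring end with more electron density to offer. C6-C4 was therefore expected to be the shorter contact. C7-C1 was expected to stay longer, since the forecaster judged its two carbons a poor electronic pair. The forecaster pictured both contacts still well short of their final lengths while the ring would already be bending, so it expected a central transition state.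

Now the names, read off the drawings: partner A is `N#C[c:9]1[cH:3][cH:6]o[cH:7]1`, which bears C3, C6, C7 and C9, and partner B is `[CH2:4]=[CH:1]C#N`, which bears C1 and C4. C6-C4 and C7-C1 are the new bonds, and the reacting atoms form a ring of six at the endo transition state. In the drawn product C3-C9 rises to a double bond, while C4-C1 drops to a single bond.

Where do the two contacts stand at the saddle point? The optimised structure has C6-C4 at 2.01 Å at the transition state. On this distance, the forecast of 2.15 Å for C6-C4 is 0.14 Å longer than the calculated value and counts as a hit. The other contact is found as C7-C1 at 2.25 Å. The forecast of 2.45 Å for C7-C1 is 0.20 Å longer than the calculated value.

How far has the bonding come? You need a convention before reading any such figure: charges are IAO charges and bond orders are Wiberg bond orders in the IAO basis, at B3LYP-D3(BJ)/def2-SVP. The analysis of the saddle point yields a bond order of 0.50 for C6-C4 at the transition state and a bond order of 0.36 for C7-C1. On average the two forming bonds stand at 46% of their change in bond order. As for the position along the path, the blind forecast that the transition state would be central holds: this is a central transition state.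

Which way does charge move between the two molecules? In the calculation partner A has given up 0.13 e of charge at the transition state.

How high is the climb? One more convention comes before any energy: the level is ωB97M-V/def2-TZVP//B3LYP-D3(BJ)/def2-SVP in the gas phase and the energies are given in electronic energy, unless something else is named; a barrier is counted from the separated molecules. You can split the climb at the geometry level into its parts: the 21.6 kcal/mol of electronic energy to distort partner A, the 13.3 kcal/mol of electronic energy to distort partner B and the electronic interaction energy of -16.9 kcal/mol between them add up to the barrier of 18.0 kcal/mol in electronic energy above the separated molecules at B3LYP-D3(BJ)/def2-SVP in the gas phase. With the energy refined, the calculation gives a barrier of 21.8 kcal/mol in electronic energy above the separated molecules at ωB97M-V/def2-TZVP//B3LYP-D3(BJ)/def2-SVP in the gas phase. Against that figure, the blind forecast of 28.0 kcal/mol for the barrier in electronic energy above the separated molecules at ωB97M-V/def2-TZVP//B3LYP-D3(BJ)/def2-SVP in the gas phase lies 6.2 kcal/mol over the calculated value.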